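The question: how high is the barrier of `COC[CH2:9][OH:3].C[N:1]=[CH2:4]>>COC[CH:9]=[O:3].C[NH:1][CH3:4]`, and how does that number depend on the kind of energy and the starting point of the count?

C9 bears the hydroxyl group, H9 and a methoxymethyl group. N1 bears a methyl group and is doubly bonded to the methylene carbon C4. As drawn, from left to right, this step is an uncatalysed transfer of two hydrogens from an alcohol to an imine. H9 moves from C9 to C4, and H3 moves from O3 to N1. Thus H9-C4 and H3-N1 form, and H9-C9 and O3-H3 break. C9-O3 gains double-bond character and C4-N1 drops to a single bond.

The forecaster reasoned that H9-C9 would have to break with no metal or acid to polarize it. It reasoned that this bond should carry the main cost of the step. It reasoned that the two effects of the methoxymethyl group should roughly cancel. It argued that the methyl group on N1 should help the proton transfer to that nitrogen. For the energy of reaction, the forecaster argued that trading the carbon-nitrogen double bond for a carbon-oxygen double bond should nearly balance. It reasoned that reducing an imine should be more favourable than reducing an aldehyde, and that the step should be downhill.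

Unless something else is named, barriers are counted from the separated molecules and given in electronic energy, in the gas phase, at ωB97M-V/def2-TZVP//B3LYP-D3(BJ)/def2-SVP. The calculation arrives at a barrier of 30.0 kcal/mol in electronic energy above the separated molecules at ωB97M-V/def2-TZVP//B3LYP-D3(BJ)/def2-SVP in the gas phase. The blind forecast of 33.0 kcal/mol for the barrier in electronic energy above the separated molecules at ωB97M-V/def2-TZVP//B3LYP-D3(BJ)/def2-SVP in the gas phase turned out 3.0 kcal/mol too high.

Zero-point energy is the energy that the vibrations of a molecule keep even at absolute zero. Once it is included, the step shows a barrier of 27.9 kcal/mol in electronic energy with zero-point energy above the separated molecules at ωB97M-V/def2-TZVP//B3LYP-D3(BJ)/def2-SVP in the gas phase. Enthalpy comes next, with a barrier of 27.3 kcal/mol in enthalpy above the separated molecules at ωB97M-V/def2-TZVP//B3LYP-D3(BJ)/def2-SVP in the gas phase. Free energy then brings a barrier of 39.3 kcal/mol in free energy (harmonic, 1 atm) above the separated molecules at ωB97M-V/def2-TZVP//B3LYP-D3(BJ)/def2-SVP in the gas phase. The treatment of the low modes leads to a barrier of 39.9 kcal/mol in free energy (low modes after Grimme, 1 atm) above the separated molecules at ωB97M-V/def2-TZVP//B3LYP-D3(BJ)/def2-SVP in the gas phase. The change of standard state leaves a barrier of 38.0 kcal/mol in free energy (low modes after Grimme, 1 M) above the separated molecules at ωB97M-V/def2-TZVP//B3LYP-D3(BJ)/def2-SVP in the gas phase.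

So far every count began at the separated molecules. The two partners can also form a complex, which is the minimum at the reactant end of the path. Counting from there, the step has a barrier of 34.9 kcal/mol in electronic energy above the complex of the two partners at ωB97M-V/def2-TZVP//B3LYP-D3(BJ)/def2-SVP in the gas phase. The same complex serves as the zero for a barrier of 33.6 kcal/mol in free energy (low modes after Grimme, 1 atm) above the complex of the two partners at ωB97M-V/def2-TZVP//B3LYP-D3(BJ)/def2-SVP in the gas phase. The distance between the two zeros is the next thing to place. Counted from the complex of the two partners the barrier in electronic energy at B3LYP-D3(BJ)/def2-SVP in the gas phase is 8.3 kcal/mol higher than counted from the separated molecules. The depth of the complex is no sharp number here: in a double-zeta basis close partners borrow each other's basis functions, and that lowers both the complex and the transition state by a few kcal/mol against the separated molecules.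

The path now runs on to its far end. The step has a reaction energy that comes to -2.1 kcal/mol in electronic energy between the minima at the two ends of the path at ωB97M-V/def2-TZVP//B3LYP-D3(BJ)/def2-SVP in the gas phase. The two sides show a reaction energy that comes to -3.1 kcal/mol in electronic energy between the separate, relaxed molecules of the two sides at ωB97M-V/def2-TZVP//B3LYP-D3(BJ)/def2-SVP in the gas phase. The blind forecast of -5.0 kcal/mol for the reaction energy in electronic energy between the separate, relaxed molecules of the two sides at ωB97M-V/def2-TZVP//B3LYP-D3(BJ)/def2-SVP in the gas phase turned out 1.9 kcal/mol too low, which counts as a hit.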